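A: How high is the barrier for this step, and how much does the number depend on the level of theory?

B: Let us begin with the drawing: `CO[C:8](=[S:2])[O:9][c:7]1ccc(-c2ccc(C#N)cc2)cc1>>CO[C:8]([S:2][c:7]1ccc(-c2ccc(C#N)cc2)cc1)=[O:9]`. On the left, C8 carries a methoxy group, a double bond to S2 and a single bond to O9. O9 is in turn bonded to C7, a carbon of a benzene ring, and opposite C7 that ring bears a second benzene ring with a cyano group. The methoxy group stays on C8 on both sides.

As drawn, from left to right, this step is a 1,3 shift of an aryl group from oxygen to sulfur in O-aryl thiono compounds.

Reading the two sides against each other, C7-S2 forms and C7-O9 breaks. In the same drawing, O9-C8 rises to a double bond and C8-S2 drops to a single bond.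

The saddle point and the minima on both sides were optimised at B3LYP-D3(BJ)/def2-SVP, and every other level here is a single point on those structures. Two questions are open. How high does the saddle point stand above the reactant? And what number does each further level give for it?

What follows is electronic energy at B3LYP-D3(BJ)/def2-SVP in the gas phase, with each barrier counted from the reactant at its lowest located minimum, wherever nothing else is named. The step itself comes with a barrier that comes to 43.0 kcal/mol in electronic energy above the reactant at its lowest located minimum at B3LYP-D3(BJ)/def2-SVP in the gas phase. One further level exchanges the basis set and keeps the functional, and it yields a barrier that comes to 41.9 kcal/mol in electronic energy above the reactant at its lowest located minimum at B3LYP-D3(BJ)/6-31G(d)//B3LYP-D3(BJ)/def2-SVP in the gas phase. Another exchanges the functional and keeps the basis set, and its result is a barrier that comes to 43.7 kcal/mol in electronic energy above the reactant at its lowest located minimum at PBE0-D3(BJ)/def2-SVP//B3LYP-D3(BJ)/def2-SVP in the gas phase.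

The product end of the path has a number at each level too. The geometry's own level gives a reaction energy that comes to -13.1 kcal/mol in electronic energy between the reactant and the product, each at its lowest located minimum at B3LYP-D3(BJ)/def2-SVP in the gas phase. The single point with the exchanged basis set gives a reaction energy that comes to -13.6 kcal/mol in electronic energy between the reactant and the product, each at its lowest located minimum at B3LYP-D3(BJ)/6-31G(d)//B3LYP-D3(BJ)/def2-SVP in the gas phase. The single point with the exchanged functional gives a reaction energy that comes to -13.2 kcal/mol in electronic energy between the reactant and the product, each at its lowest located minimum at PBE0-D3(BJ)/def2-SVP//B3LYP-D3(BJ)/def2-SVP in the gas phase.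

Each single point can now be set against the geometry's own level, barrier by barrier. For the exchanged basis set, going from B3LYP-D3(BJ)/def2-SVP to B3LYP-D3(BJ)/6-31G(d)//B3LYP-D3(BJ)/def2-SVP, in electronic energy in the gas phase, lowers the barrier, counted from the reactant at its lowest located minimum, by 1.1 kcal/mol. For the exchanged functional, going from B3LYP-D3(BJ)/def2-SVP to PBE0-D3(BJ)/def2-SVP//B3LYP-D3(BJ)/def2-SVP, in electronic energy in the gas phase, moves the barrier, counted from the reactant at its lowest located minimum, by 0.7 kcal/mol: the two values count as about the same.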